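`CO[B:4](OC)[CH2:1]/[CH:5]=[CH:9]/Cl.[CH2:7]=[O:2]`

The forecaster thought at once of an allyl group passing from boron to a carbonyl carbon through a ring of six reacting atoms. The drawn structures give the bookkeeping: C9-C7 forms, B4-O2 forms, C1-B4 breaks. In the naming used from here on, partner A is `CO[B:4]([CH2:1]/[CH:5]=[CH:9]/Cl)OC`, which bears C1, B4, C5 and C9, and partner B is `[CH2:7]=[O:2]`, which bears O2 and C7. The whole change is `CO[B:4](OC)[CH2:1]/[CH:5]=[CH:9]/Cl.[CH2:7]=[O:2]>>CO[B:4](OC)[O:2][CH2:7][C@H:9](Cl)[CH:5]=[CH2:1]`.

How high should the barrier be? The forecaster reasoned that the two methoxy groups on B4 feed lone-pair density into the empty boron orbital, and that this would weaken the pull of B4 on O2. It reasoned that the chlorine on C9 draws density away from the very carbon that has to attack C7, and that this should slow the making of the carbon-carbon bond. The forecaster argued that the carbonyl partner would be the most reactive and least encumbered of its kind. A middling barrier was therefore expected.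

What lengths should the ring show at the top? The forecaster pictured the contact of boron and oxygen as the organizing event. The boron-oxygen distance was expected to stand close to that of a dative bond, while the carbon-carbon distance was expected to remain long.

Where on the way should the transition state lie? The forecaster judged that bond making at boron would have gone some way, that bond making at carbon would be partial, and that the carbon-boron bond would only start to stretch. Weighing these, the forecaster concluded that the transition state would be central.

Now the geometry of the calculation. The reacting atoms form a chair-shaped ring of six, and the saddle point shows lengths of 2.31 Å for C9-C7 and 1.63 Å for B4-O2 and 1.71 Å for C1-B4 at the transition state. For scale, the path ends with a C9-C7 distance of 1.53 Å at the product end of the path and a B4-O2 distance of 1.37 Å.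

How far have the bonds changed? A word on definitions: the charges are IAO charges and the bond orders are of Wiberg's kind, in the IAO basis, at B3LYP-D3(BJ)/def2-SVP. By that count B4-O2 has covered 52% of the way to its product bond order at the transition state, and C9-C7 has covered 25% of the way to its product bond order. For the bond to be given up, C1-B4 has covered 23% of the way to its product bond order. Over the set, on average the three forming and breaking bonds stand at 33% of their change in bond order.

What does the ascent cost? On conventions: what follows is electronic energy at B3LYP-D3(BJ)/def2-TZVP on geometries from B3LYP-D3(BJ)/def2-SVP in the gas phase wherever nothing else is named, with each barrier counted from the separated molecules. The calculation gives a barrier of 3.5 kcal/mol in electronic energy above the separated molecules at B3LYP-D3(BJ)/def2-TZVP//B3LYP-D3(BJ)/def2-SVP in the gas phase. For the whole step it gives a reaction energy of -46.6 kcal/mol in electronic energy between the separate, relaxed molecules of the two sides at B3LYP-D3(BJ)/def2-TZVP//B3LYP-D3(BJ)/def2-SVP in the gas phase.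

The guesses can now be taken one at a time. On the energy, the blind forecast of 15.0 kcal/mol for the barrier in electronic energy above the separated molecules at B3LYP-D3(BJ)/def2-TZVP//B3LYP-D3(BJ)/def2-SVP in the gas phase came out 11.5 kcal/mol too high. On the new carbon-carbon contact, the blind forecast of 2.22 Å for C9-C7 at the transition state came out 0.09 Å too short, which counts as a hit. On the contact at boron, the forecast of 1.62 Å for B4-O2 came out 0.01 Å too short, which counts as a hit. On the place of the saddle point along the way, the blind forecast that the transition state would be central does not hold: the transition state is early.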